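Picture what the forecaster had to go on. It saw the two reactants, the ketone `CC(C(N)N)[C:1](C)=[O:7]` and the hydrogen molecule `[H][H]`, and the product, the alcohol `CC(C(N)N)[CH:1](C)[OH:7]`. It was told which bonds change, the method and the medium. It saw no number of the calculation.

What do the drawn structures say by themselves? C1-Ha forms, O7-Hb forms, and Hb-Ha breaks. C1-O7 drops to a single bond. The four reacting atoms make up a ring of four at the saddle point. C1 carries a methyl group and a carbon that bears a methyl group and the carbon with the two amino groups.

How did the forecaster get from there to a barrier? The forecaster reasoned that nothing is at hand to help the hydrogen molecule add, neither metal nor acid nor base. It reasoned that both hydrogen atoms would have to be handed over in a single four-centre event. The forecaster argued that the sigma bond of hydrogen and the pi bond of the carbonyl group could not overlap well at both ends at once, so it expected a very high barrier. The alkyl groups on C1 were thought to push that barrier up slightly. The amino groups, in the forecaster's view, should count for little at their distance.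

And the geometry? The forecaster expected the hydrogen molecule to be stretched at the saddle point but not torn apart, since it thought that the molecule would have to polarise and lengthen before the new bonds could take over. It reasoned that Hb would be the protic end facing the electronegative oxygen, and it expected the bond to oxygen to have closed up accordingly. With the new bonds and the old one each pictured as partly changed, the forecaster concluded that the transition state should be central.

Now to the calculation, geometry first. The saddle point shows 1.49 Å for C1-Ha and 1.36 Å for O7-Hb and 1.01 Å for Hb-Ha at the transition state. To say how far the bonds have changed you need a definition: by bond order is meant the Wiberg bond order in the IAO basis, by charge the IAO charge, at B3LYP-D3(BJ)/def2-SVP on the data set's geometries. On the breaking bond: Hb-Ha stands at 73% of its change in bond order at the transition state. On the two forming bonds: C1-Ha stands at 41% of its change in bond order, and O7-Hb stands at 25% of its change in bond order. As an average, the three forming and breaking bonds have made 46% of their change in bond order on average. How is the charge spread over the two hydrogen atoms? The calculation gives Ha with a charge of -0.07 e and Hb with a charge of 0.34 e.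

Next the energies, and a convention comes with them: the level is B3LYP-D3/TZVP in the gas phase and the energies are given in electronic energy, unless something else is named; a barrier is counted from the separate reactants, each as the data set optimised it on its own. The RGD1 data set gives the energies, at B3LYP-D3/TZVP; ours, on the set's geometries, are the bond orders and charges, at B3LYP-D3(BJ)/def2-SVP; the set assigned the saddle point to this reaction with a trained classifier, and it reports no path followed from it at a DFT level. How high is the climb? The calculation gives a 72.1 kcal/mol barrier in electronic energy at B3LYP-D3/TZVP in the gas phase (above the separate reactants, each as the data set optimised it on its own). For the balance between the two sides it gives a reaction energy in electronic energy at B3LYP-D3/TZVP in the gas phase (between the molecules of the two sides, each as the data set optimised it on its own) that comes to -15.6 kcal/mol. For the back reaction it gives a reverse barrier of 87.7 kcal/mol in electronic energy at B3LYP-D3/TZVP in the gas phase (above the product as the data set optimised it on its own).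

That leaves the verdicts, item by item. On the barrier: the blind forecast of 73.0 kcal/mol for the barrier in electronic energy at B3LYP-D3/TZVP in the gas phase (above the separate reactants, each as the data set optimised it on its own) came out 0.9 kcal/mol too high, which counts as a hit. On the bond to oxygen: the blind forecast of 1.30 Å for O7-Hb at the transition state came out 0.06 Å too short, which counts as a hit. On the bond within the hydrogen molecule: the forecast of 1.05 Å for Hb-Ha came out 0.04 Å too long, which counts as a hit. On the place of the transition state: the blind forecast that the transition state would be central holds: the transition state is central.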